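`COCc1cccc[n:1]1.C=C[CH2:8][Br:3]`

N1 is the ring nitrogen of `COCc1cccc[n:1]1`, and it carries no substituent of its own. The ring carbon next to N1 bears a methoxymethyl group. In `C=C[CH2:8][Br:3]`, C8 is a methylene carbon with Br3 on one side and a vinyl group on the other. The step as drawn is `COCc1cccc[n:1]1.C=C[CH2:8][Br:3]>>C=C[CH2:8][n+:1]1ccccc1COC.[Br-:3]`. The step drawn here, read from left to right, is a Menshutkin-type alkylation of an azine at nitrogen by an alkyl halide.

Two bonds change: N1-C8 forms and C8-Br3 breaks. On the right, N1 bears a positive formal charge and Br3 stands alone as an anion.

From these structures one would expect a single stage through one transition state and no intermediate on either side. The forecaster reasoned that the double bond beside C8 should ease the loosening at that carbon and that bromide should leave readily. It expected the methoxymethyl group beside N1 to raise the barrier slightly. It guessed a figure for the barrier from these effects.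

The forecaster reasoned that separating the charges would cost energy and that the medium would repay it only in part. So the transition state should come late. The forecaster concluded that C8-Br3 would change before N1-C8.

What follows is electronic energy at B3LYP-D3(BJ)/ma-def2-SVP (with p functions on hydrogen) in a conductor-like polarizable continuum model of acetonitrile wherever nothing else is named, with each barrier counted from the complex of the two partners; the geometries were optimised in that medium too. By bond order is meant the Wiberg bond order in the IAO basis.

Where does the transition state lie? The transition state comes at 42% of the stretch of the path in which the bonds change. The blind forecast that the transition state would be late does not hold: judged by how far the bond changes have come, the transition state is early.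

The climb to the transition state comes out as an 11.8 kcal/mol barrier in electronic energy above the complex of the two partners at B3LYP-D3(BJ)/ma-def2-SVP (with p functions on hydrogen) in a conductor-like polarizable continuum model of acetonitrile. The calculation also gives an 18.6 kcal/mol barrier in electronic energy above the complex of the two partners at ωB97M-V/def2-TZVP//B3LYP-D3(BJ)/ma-def2-SVP (with p functions on hydrogen) in a conductor-like polarizable continuum model of acetonitrile. On the height of the climb, the blind forecast of 22.0 kcal/mol for the barrier in electronic energy above the complex of the two partners at B3LYP-D3(BJ)/ma-def2-SVP (with p functions on hydrogen) in a conductor-like polarizable continuum model of acetonitrile was 10.2 kcal/mol too high.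

Look next at N1-C8 and C8-Br3: 50% into the stretch of the path in which the bonds change, the electronic energy at B3LYP-D3(BJ)/ma-def2-SVP (with p functions on hydrogen) in a conductor-like polarizable continuum model of acetonitrile stands at 11.4 kcal/mol above the complex of the two partners; N1-C8 is 2.21 Å long (bond order 0.33), C8-Br3 is 2.65 Å long (0.33).

Do N1-C8 and C8-Br3 change together or one after the other? The blind forecast that C8-Br3 would change before N1-C8 along the path has the numbers leaning in its favour: they put C8-Br3 ahead, though not by enough on every measure for a firm call. C8-Br3 reaches half of its change at 39% of the stretch of the path in which the bonds change, and N1-C8 reaches half of its change at 62% of that stretch.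

Then the view returns to N1-C8 and C8-Br3: 98% into the stretch of the path in which the bonds change, the electronic energy at B3LYP-D3(BJ)/ma-def2-SVP (with p functions on hydrogen) in a conductor-like polarizable continuum model of acetonitrile stands at 10.1 kcal/mol below the complex of the two partners; N1-C8 is 1.62 Å long (bond order 0.85), C8-Br3 is 3.15 Å long (0.03). At 98% of that stretch the path is not yet at its end: the energy there lies 10.5 kcal/mol above the minimum at the product end of the path. The step comes with a -20.6 kcal/mol reaction energy in electronic energy between the minima at the two ends of the path at B3LYP-D3(BJ)/ma-def2-SVP (with p functions on hydrogen) in a conductor-like polarizable continuum model of acetonitrile.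

How many stages does the path have? The blind forecast that the path would run in one stage holds: the path has a single stage.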